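In `[CH:8]#[N+:4][NH-:2]` and `Brc1ccc(C[C:9]#[CH:1])cc1`, the bonds to be made join the two ends of the three-atom chain C8, N4, N2 to the two carbons of the alkyne, C9 and C1. Two bonds form on either path, and no bond breaks outright. C8 carries a hydrogen, N4 the formal positive charge, and N2 a hydrogen and the formal negative charge. On the alkyne, C1 is the terminal carbon with its hydrogen, while C9 bears the methylene group that links it to the bromophenyl ring. The fork lies in which end goes to which. One pairing makes C8-C9 and N2-C1: `[CH:8]#[N+:4][NH-:2].Brc1ccc(C[C:9]#[CH:1])cc1>>Brc1ccc(C[c:9]2[cH:8][n:4][nH:2][cH:1]2)cc1`. This is the substituted carbon at carbon path, named for the bond from C9 to C8. The other pairing makes C8-C1 and N2-C9: `[CH:8]#[N+:4][NH-:2].Brc1ccc(C[C:9]#[CH:1])cc1>>Brc1ccc(C[c:9]2[nH:2][n:4][cH:8][cH:1]2)cc1`. This is the substituted carbon at nitrogen path, with C9 bonded to N2. Both products, `Brc1ccc(C[c:9]2[cH:8][n:4][nH:2][cH:1]2)cc1` and `Brc1ccc(C[c:9]2[cH:1][cH:8][n:4][nH:2]2)cc1`, hold a five-membered ring with two adjacent nitrogens. The triple bonds C8-N4 and C9-C1 as drawn end up as bonds of that ring.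

How long are the new bonds at each transition state, and how far has each come? Which barrier stands above which, and by how much? By bond order is meant the Wiberg bond order in the IAO basis, at B3LYP-D3(BJ)/def2-SVP.

Take the pairing of C8 with C9 and of N2 with C1. At its saddle point the reacting atoms form a ring of five atoms. The optimised structure has 2.32 Å for C8-C9 and 2.38 Å for N2-C1 at the transition state of the substituted carbon at carbon path. In bond order, C8-C9 has made 18% of its change in bond order, and N2-C1 has made 17% of its change in bond order.

Now the pairing of C8 with C1 and of N2 with C9, where again the reacting atoms form a ring of five atoms at the saddle point. The geometry there has 2.30 Å for C8-C1 and 2.45 Å for N2-C9 at the transition state of the substituted carbon at nitrogen path. In bond order, C8-C1 has made 18% of its change in bond order, and N2-C9 has made 14% of its change in bond order.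

Next come the heights of the two saddle points. Unless the sentence names something else, read every energy as electronic energy at ωB97M-V/def2-TZVP on geometries from B3LYP-D3(BJ)/def2-SVP in the gas phase and every barrier as measured from the separated molecules. Set side by side, from the substituted carbon at carbon path to the substituted carbon at nitrogen path the barrier in electronic energy above the separated molecules at ωB97M-V/def2-TZVP//B3LYP-D3(BJ)/def2-SVP in the gas phase goes down by 1.1 kcal/mol, from 8.7 kcal/mol to 7.6 kcal/mol. On these figures, the substituted carbon at nitrogen path is favoured over the substituted carbon at carbon path, of the paths computed.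

Does one new bond run ahead of the other at either saddle point? At the transition state of the substituted carbon at carbon path, C8-C9 and N2-C1 are about equally far along. At the transition state of the substituted carbon at nitrogen path, C8-C1 and N2-C9 are about equally far along. And where on the way from reactants to product do the saddle points stand? The transition state is early in both paths.

And the products? The reaction energy in electronic energy between the separate, relaxed molecules of the two sides at ωB97M-V/def2-TZVP//B3LYP-D3(BJ)/def2-SVP in the gas phase on the substituted carbon at nitrogen path, -112.1 kcal/mol, is lower than that on the substituted carbon at carbon path, -110.5 kcal/mol.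

One further comparison uses the energies of the geometry optimisations themselves: the barrier in electronic energy above the separated molecules at B3LYP-D3(BJ)/def2-SVP in the gas phase on the substituted carbon at carbon path, 5.8 kcal/mol, is higher than that on the substituted carbon at nitrogen path, 4.2 kcal/mol.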